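`C[C:4](O[CH:8](C)[N:3]=O)=[O:7]>>C[C:4]1([O:7][N:3]=O)O[CH:8]1C`

Of the carbon that bears the nitroso group and the carbonyl carbon of the acetate, whose charge changes most toward the negative on the way to the transition state?

As drawn, the reactant is an acetate ester whose alkoxy carbon bears a methyl group and a nitroso group. The product is a three-membered ring of two carbons and the former ester oxygen, with a nitrite group on one ring carbon. C8-C4 forms, N3-O7 forms and C8-N3 breaks.

Reactant end of the path, transition state, product end: in that order, the labelled atoms' IAO charges, at B3LYP-D3(BJ)/def2-SVP, in e: C8 0.16, 0.04, 0.07; N3 0.08, 0.22, 0.24; O7 -0.44, -0.46, -0.29; C4 0.52, 0.48, 0.38.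

C8 is the carbon between the ester oxygen, a methyl group and the nitroso nitrogen, and on the way to the transition state C8 has become more negative by 0.12 e: the largest such shift among the labelled atoms.

N3 is the nitrogen of the nitroso group, doubly bonded to its own oxygen in both drawings, and on the way to the transition state N3 has become more positive by 0.14 e: the largest such shift among the labelled atoms.

Bond by bond, the Wiberg order (IAO basis, at B3LYP-D3(BJ)/def2-SVP) at the reactant end of the path, the transition state, the product end: C8-C4 0.00, 0.50, 0.96; N3-O7 0.01, 0.36, 1.01; C8-N3 0.93, 0.29, 0.01; C4-O7 1.81, 1.36, 0.92.

C8-N3 ties the nitroso group to the carbon chain, and N3-O7 ties that nitrogen to the former carbonyl oxygen; of the bonds that form or break, C8-N3, which breaks, has come furthest at the transition state, 69% of its change in bond order, and N3-O7, which forms, least, 35%.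

A synchronicity of 1 would mean that the bonds that form or break (C8-C4, N3-O7 and C8-N3) have all gone through the same share of their change in bond order at the transition state; it is 0.83, and the bonds that only change their order are not counted in it.

Reactant end of the path, transition state, product end: in that order, the sum of the Wiberg orders of the changing bonds that end at one atom: C8 (C8-C4 and C8-N3): 0.93, 0.79, 0.97, the transition state's the lowest of the three; N3 (N3-O7 and C8-N3): 0.94, 0.65, 1.02, the transition state's the lowest of the three.

The reacting atoms C8, C4, O7 and N3 form a ring of four atoms at the transition state, and for this passage of the nitroso group the calculation gives a barrier in electronic energy above the minimum at the reactant end of the path at ωB97M-V/def2-TZVP//B3LYP-D3(BJ)/def2-SVP in the gas phase that comes to 75.1 kcal/mol.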